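Notes to self on the bonds to make and break in `C[C:4](C)=[CH2:2].N[C:3](=[CH2:9])[CH3:1]>>C[C:4](C)([CH2:9][C:3](N)=[CH2:1])[CH3:2]`. Sorted by what happens to the bonds, this step stands with steps that start from two molecules, from a public data set, recomputed alike, in which likewise a carbon-carbon bond forms, a carbon-hydrogen bond forms, a carbon-hydrogen bond breaks, a carbon-carbon single bond becomes a double bond and two carbon-carbon double bonds become single bonds. In the steps of one class the same bonds change and the same ones share an atom; the members have at most 10 non-hydrogen atoms. C4-C9 and C2-H1 have to be made, and C1-H1 has to be broken. The molecule that receives H1 is `[CH2:2]=[C:4](C)C`, with its double bond between C4 and C2: C2 is a methylene end carrying two hydrogens, and C4 carries two methyl groups. The molecule that gives up H1 is `[CH2:9]=[C:3]([CH3:1])N`: C3 carries an amino group, a double bond to the methylene end C9, and a single bond to C1, a methyl carbon with H1 among its three hydrogens. The new carbon-carbon bond joins C4, the end of one double bond that holds the two methyl groups, to C9, the methylene end of the other. C4-C2 drops to a single bond, C9-C3 drops to a single bond, and C3-C1 rises to a double bond. At the saddle point the reacting atoms form a ring of six atoms. In the product `[CH2:1]=[C:3](N)[CH2:9][C:4](C)(C)[CH3:2]`, C4 bears four carbons: its two methyl groups, C2 as a new methyl group, and C9 as a methylene link to C3, and C1 is the new methylene end on C3. Counted from the separated molecules: electronic energies, gas phase, geometries from B3LYP-D3(BJ)/def2-SVP throughout. This step's barrier is 38.4 kcal/mol at B3LYP/def2-SVP and 30.0 kcal/mol at B3LYP-D3(BJ)/def2-SVP: it moves by -8.4 kcal/mol. Over 41 steps of the class, computed alike, that change has a median of -7.9 kcal/mol; its middle eight tenths run from -9.9 kcal/mol to -6.2 kcal/mol: this step lies inside that span. What carries over to a next step computed alike is the barrier at B3LYP/def2-SVP plus the class's median, with an allowance of 2.0 kcal/mol, as an estimate of the barrier at B3LYP-D3(BJ)/def2-SVP: in the class itself that held for eight of ten or more of the steps. If nothing is added, this step's barrier at B3LYP/def2-SVP is 8.4 kcal/mol off the one at B3LYP-D3(BJ)/def2-SVP; adding the median gives 30.5 kcal/mol and leaves 0.5 kcal/mol: within the allowance. This step belongs to the 41 steps counted.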